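These notes start with what the forecaster had in front of it: the structures, the bonds that change, the level, the medium and the question, and no number from the calculation. The step as drawn is `COC/[C:2]([C:3](C)=[O:8])=[C:4](\C)[CH3:9]>>COC/[C:2](=[C:3](\C)[OH:8])[C:4](C)=[CH2:9]`. As drawn, from left to right, this step is a [1,5] sigmatropic shift of hydrogen from a methyl group, cis to the carbonyl group, to the oxygen of an enone or enal, giving a dienol.

Reading the structures first. C3 is the carbonyl carbon, with O8 and a methyl group on it. C2 is joined to C3, carries the methoxymethyl group and is double-bonded to C4. C4 carries two methyl groups, and C9 is the one that gives up H9. H9-C9 breaks and H9-O8 forms. C9-C4 rises to a double bond and C2-C3 rises to a double bond. C4-C2 drops to a single bond and C3-O8 drops to a single bond. So a ketone goes in and a dienol comes out.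

The forecaster reasoned that the carbonyl bond was much stronger than the carbon-carbon double bond traded for it. The dienol should therefore lie above the ketone. Because the product would lie above the reactant, the transition state should resemble the dienol and should be late. H9 would then sit farther from C9 than from O8. The forecaster judged shifts of this kind to be intrinsically demanding. It reasoned that the hydrogen would have to pass between two atoms held apart by a fairly rigid framework. It mistook the methyl group, which is in fact allylic and at the enone's γ position, for an unactivated source of that hydrogen. The barrier should therefore stand somewhat above the energy the step costs. The forecaster guessed a figure for that barrier, and it guessed a length for each of the two bonds to H9.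

Now the calculation. The path runs in one stage. How far has H9 moved from C9? The reactant end of the path has an H9-C9 distance of 1.10 Å at the reactant end of the path, and the optimised structure has an H9-C9 distance of 1.39 Å at the transition state. The forecast of 1.40 Å for H9-C9 proved 0.01 Å too long, which counts as a hit.

The oxygen side comes next. The product end of the path has an H9-O8 distance of 0.97 Å at the product end of the path, and the transition state has an H9-O8 distance of 1.24 Å at the transition state. The forecast of 1.22 Å for H9-O8 proved 0.02 Å too short, which counts as a hit.

Lengths give only part of the story, so on to bond orders. The bond orders are of Wiberg's kind, in the IAO basis and the charges are IAO charges, at B3LYP-D3(BJ)/def2-SVP. The two bonds to the moving hydrogen stand at H9-C9 with a bond order of 0.43 at the transition state and H9-O8 with a bond order of 0.42. Around the carbon frame the calculation has C9-C4 with a bond order of 1.36, C2-C3 with a bond order of 1.32 and C4-C2 with a bond order of 1.36. The carbonyl end shows C3-O8 with a bond order of 1.42.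

How far along is the transfer? H9-C9 has made 56% of its change in bond order, and H9-O8 has made 51% of its change in bond order. The two forming and breaking bonds have made 54% of their change in bond order on average. H9-C9 and H9-O8 are about equally far along at the transition state, with a synchronicity of 0.96 at the transition state. The blind forecast that the transition state would be late does not hold: this is a central transition state.

Charges, atom by atom. For the moving hydrogen the pair is a charge of 0.16 e on H9 at the reactant end of the path and a charge of 0.27 e on H9 at the transition state. For the methyl carbon the pair is a charge of -0.39 e on C9 at the reactant end of the path and a charge of -0.47 e on C9 at the transition state. For the carbonyl oxygen the pair is a charge of -0.42 e on O8 at the reactant end of the path and a charge of -0.42 e on O8 at the transition state.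

That leaves the energies. Unless something else is named, barriers are counted from the reactant at its lowest located minimum and given in electronic energy, in the gas phase, at PBE0-D3(BJ)/def2-SVP//B3LYP-D3(BJ)/def2-SVP. For the overall step, the calculation has a reaction energy of 10.3 kcal/mol at PBE0-D3(BJ)/def2-SVP//B3LYP-D3(BJ)/def2-SVP in the gas phase, in electronic energy, between the reactant and the product, each at its lowest located minimum.

The surrounding medium is worth a note of its own. At B3LYP-D3(BJ)/def2-SVP, in electronic energy, the SMD (solvation model based on density) continuum model of acetonitrile in place of the gas phase raises the barrier, counted from the reactant at its lowest located minimum, by 1.1 kcal/mol. At B3LYP-D3(BJ)/def2-SVP, in electronic energy, the SMD (solvation model based on density) continuum model of toluene in place of the gas phase moves the barrier, counted from the reactant at its lowest located minimum, by 0.6 kcal/mol: the two values count as about the same.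

How high is the climb itself? One set of structures, the saddle point and the minima on both sides as optimised at B3LYP-D3(BJ)/def2-SVP, gives a barrier in electronic energy above the reactant at its lowest located minimum in the gas phase of 26.4 kcal/mol at B3LYP-D3(BJ)/def2-SVP, 30.2 kcal/mol at B3LYP-D3(BJ)/6-31G(d), 29.9 kcal/mol at ωB97X-D/6-311+G(d,p), 29.6 kcal/mol at ωB97X-D/def2-TZVP and 24.7 kcal/mol at PBE0-D3(BJ)/def2-SVP. The blind forecast of 38.0 kcal/mol for the barrier in electronic energy above the reactant at its lowest located minimum at PBE0-D3(BJ)/def2-SVP//B3LYP-D3(BJ)/def2-SVP in the gas phase proved 13.3 kcal/mol too high.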